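`C1COC(/[C:3](=[CH:7]\COC[CH:8]=[CH2:4])[CH:9]=[CH2:5])O1`

A: Take C3 in this reaction: `C1COC(/[C:3](=[CH:7]\COC[CH:8]=[CH2:4])[CH:9]=[CH2:5])O1>>C1COC([C:3]2=[CH:9][CH2:5][CH2:4][C@@H:8]3COC[C@H:7]32)O1`. It carries a five-membered ring with two oxygens, bound through the carbon between those oxygens, and its other neighbours are C7 and C9.

B: What sits on those two neighbours?

A: C9 bears one hydrogen and is double-bonded to the methylene end C5. C7 is double-bonded to C3, bears one hydrogen and carries a methylene group. From that methylene the chain runs through an ether oxygen and a further methylene to C8.

B: And where does the chain end?

A: In an alkene: C8 bears one hydrogen and is double-bonded to the methylene end C4. The molecule therefore holds a diene, C7, C3, C9 and C5, and an alkene, C8 and C4, linked by a tether of three atoms.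

B: Which bonds must change to reach the product?

A: C7-C8 forms and C5-C4 forms, so two new bonds join the tethered alkene to the two ends of the diene. C3-C9 rises to a double bond. C7-C3, C9-C5 and C8-C4 each drop to a single bond.

B: Do any hydrogens move?

A: None do: C7, C8 and C9 keep one each, C5 and C4 keep two each, and C3 has none on either side.

B: What rings does the product hold?

A: A six-membered ring of C3, C9, C5, C4, C8 and C7, with one double bond, between C3 and C9. A five-membered ring of C7, C8, the two methylenes and the ether oxygen shares C7 and C8 with it. The ring with two oxygens stays on C3 as it was.

B: And the shape of the saddle point between these two structures?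

A: In the calculation it is trans.

B: No structure was relaxed in a solvent: each number there rests on single points at the gas-phase geometries and is set against the gas phase; energies are electronic, at B3LYP-D3(BJ)/def2-SVP, the barrier counted from the minimum at the reactant end of the path; 0.5 kcal/mol or less counts as about the same.

A: The calculation finds a barrier of 16.4 kcal/mol in the gas phase for this step.

B: The conductor-like model lowers the barrier by 0.1 kcal/mol in acetonitrile and lowers it by 0.1 kcal/mol in toluene: both count as about the same as in the gas phase.

A: SMD lowers the barrier by 0.6 kcal/mol in acetonitrile and lowers it by 0.6 kcal/mol in toluene.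

B: For each solvent the two continuum models, the conductor-like one and SMD, give barriers within 0.5 kcal/mol of each other.

A: By charge is meant the IAO charge.

B: The labelled atoms are the diene carbons C7, C3, C9 and C5 and the alkene carbons C8 and C4; at them C7-C8 and C5-C4 form, C3-C9 rises to a double bond, and C7-C3, C9-C5 and C8-C4 drop to single bonds.

A: At the transition state the labelled atoms bear about as much charge, signs aside, as at the reactant end of the path. Take 100 steps computed alike whose labelled atoms bear about as much charge, signs aside, at the transition state: acetonitrile in the conductor-like model lowers the barrier in 46 of them, leaves it about the same in 36 and raises it in 18; this step is among the 36 with about the same barrier; in SMD acetonitrile lowers this step's barrier.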